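`[CH2:5]=[S+:1][O-:4].C[C:3](C)=[CH:7]c1ncco1`

Two methyl groups sit on C3 of the alkene `C[C:3](C)=[CH:7]c1ncco1`. Its other alkene carbon, C7, carries one hydrogen and an oxazole ring, attached through the ring carbon that lies between nitrogen and oxygen. In the partner `[CH2:5]=[S+:1][O-:4]`, S1 bears a formal positive charge and is double-bonded to the methylene end, C5; O4, bonded to S1, bears a formal negative charge. The whole step is drawn as `[CH2:5]=[S+:1][O-:4].C[C:3](C)=[CH:7]c1ncco1>>C[C:3]1(C)[CH2:5][S:1][O:4][C@@H:7]1c1ncco1`.

The step drawn here, read from left to right, is a 1,3-dipolar cycloaddition of a sulfine (a thiocarbonyl oxide) to an alkene.

Which bonds join the two molecules? C5-C3 forms, linking the methylene end to the carbon with the two methyl groups. O4-C7 forms, linking the oxygen to the carbon with the oxazole ring.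

Which drawn double bonds change? C3-C7 drops to a single bond, and C5-S1 drops to a single bond.

What does the product look like? In `C[C:3]1(C)[CH2:5][S:1][O:4][C@@H:7]1c1ncco1`, sulfur and oxygen are neighbours in a saturated five-membered ring, and neither S1 nor O4 bears a formal charge. C7 is a stereocentre, drawn with one defined configuration, and the oxazole ring stands on it as a substituent.

As its zero a barrier has the separated molecules; nothing was optimised in a solvent model: the gas-phase geometries are kept, and the energy in such a model is computed on them as they are; the barriers told here are electronic energies, all at B3LYP-D3(BJ)/def2-SVP. In the gas phase this step's barrier is 8.5 kcal/mol; in a conductor-like polarizable continuum model of toluene it is 9.6 kcal/mol, and the shift is +1.1 kcal/mol. Among the steps counted for the class, 492 in all, the same change of medium shifts the barrier by +1.3 kcal/mol in the median, and by +0.7 kcal/mol to +1.9 kcal/mol in eight of ten; this step belongs to those counted and lies within that span. As for a further step of this class, add 1.3 kcal/mol to its barrier in the gas phase to estimate the one in the conductor-like model of toluene; the margin on that is 0.6 kcal/mol (so far does the span reach from its median); that margin is on the change of medium alone. This step's barrier by the rule is 8.5 kcal/mol plus 1.3 kcal/mol, which is 9.8 kcal/mol; the barrier computed in the conductor-like model of toluene is 9.6 kcal/mol; the two lie 0.2 kcal/mol apart, inside the margin; the barrier in the gas phase, left as it is, lies 1.1 kcal/mol from the value computed in the conductor-like model of toluene. A basis as small as def2-SVP describes oxidised sulfur poorly. This step's gas-phase barrier is better taken from ωB97M-V/def2-TZVP, which on the same geometries gives 20.6 kcal/mol.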